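Which bonds change in this step, bond by bond, and what number can I put on it?

Begin with the drawing and with what sits at the reacting atoms in `[CH:2]#[N+:5][O-:4].c1coc([CH:7]=[O:9])n1>>c1coc([C@H:7]2[O:4][N:5]=[CH:2][O:9]2)n1`.

As drawn, from left to right, this step is a 1,3-dipolar cycloaddition of a nitrile oxide to a carbonyl group.

One partner is a bare nitrile oxide: C2 carries one hydrogen and is triply bonded to N5, N5 bears a positive formal charge, and O4, singly bonded to N5, bears a negative one. The other partner is an aldehyde: C7 carries one hydrogen and is doubly bonded to O9. Its remaining bond goes to an oxazole, a five-membered ring, at the ring carbon that stands between the ring oxygen and the ring nitrogen. The product side shows one molecule, with a new five-membered ring that runs C7, O4, N5, C2, O9 and closes back on C7. Two bonds form: C2-O9 and O4-C7. The bond C2-N5, triple on the left, is drawn double on the right, and O9-C7 drops to a single bond. The product carries no formal charges. C7 bears hydrogen, the oxazole ring, O4 and O9, and it is drawn as a stereocentre. C2 bears hydrogen and O9 beside its double bond to N5.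

The two levels differ in how the energy is computed, not in the structures: the geometries are those of B3LYP-D3(BJ)/def2-SVP; reaction energies are differences between the separate, relaxed molecules of the two sides; electronic energies in the gas phase are used throughout.

For this step the calculation gives a reaction energy of -25.4 kcal/mol at B3LYP/def2-SVP and of -28.9 kcal/mol at B3LYP-D3(BJ)/def2-SVP, a shift of -3.5 kcal/mol.

In this class, with 73 steps counted, the same change of level shifts the reaction energy by -5.1 kcal/mol in the median, by -5.7 kcal/mol to -4.2 kcal/mol in eight of ten; this step is among those counted and lies over that span.

With a further step of this class in hand, the class's rule gives that step's reaction energy at B3LYP-D3(BJ)/def2-SVP as the one at B3LYP/def2-SVP less 5.1 kcal/mol, with a margin of 0.9 kcal/mol (how far that span reaches from its median); it is the shift's spread that the margin measures: how near either level comes to the true value is another matter.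

This step by the rule: -25.4 kcal/mol less 5.1 kcal/mol comes to -30.5 kcal/mol; the value computed at B3LYP-D3(BJ)/def2-SVP is -28.9 kcal/mol, a gap of 1.6 kcal/mol, outside the margin. B3LYP-D3(BJ)/def2-SVP puts this step's reaction energy too high: on the same geometries ωB97M-V/def2-TZVP gives -37.1 kcal/mol.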